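The bonds to be made and broken in `C[C:9](C)(/[CH:7]=[CH:3]/c1ccc(Br)cc1)[S:5][C:6]#[N:1]>>C[C:9](C)=[CH:7][C@H:3](c1ccc(Br)cc1)[N:1]=[C:6]=[S:5]` are these: N1-C3 forms and S5-C9 breaks. What else has to change for the drawn product to exist? C7-C3 drops to a single bond and C9-C7 rises to a double bond. C6-S5 rises to a double bond, while N1-C6 goes from a triple bond to a double bond. The two methyl groups stay on C9, and the bromophenyl ring stays on C3. As drawn, from left to right, this step is a [3,3]-sigmatropic rearrangement of an allylic cyanate or thiocyanate to an isocyanate or isothiocyanate.

Where does the evidence for this step come from? The saddle point and the minima on both sides were optimised at B3LYP-D3(BJ)/def2-SVP, and at that saddle point the reacting atoms N1, C6, S5, C9, C7 and C3 form a ring of six atoms. Every other level in this account is a single point on those geometries. Three things have to be known now. How high is the barrier? How far does that number shift when the level changes and the geometries stay as they are? And what becomes of the reaction energy?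

A barrier means nothing until its level and its zero are named. Here the level is B3LYP-D3(BJ)/def2-SVP in the gas phase, energies are told in electronic energy and a barrier is measured from the reactant at its lowest located minimum, save where something else is named. What does the dispersion term contribute on its own? At B3LYP-D3(BJ)/def2-SVP, in electronic energy, the D3(BJ) dispersion term lowers the barrier, counted from the reactant at its lowest located minimum, by 1.4 kcal/mol. What happens when the basis set is the only thing exchanged? Set against B3LYP-D3(BJ)/def2-SVP, B3LYP-D3(BJ)/def2-TZVP//B3LYP-D3(BJ)/def2-SVP moves the barrier, counted from the reactant at its lowest located minimum, by 0.1 kcal/mol: the two values count as about the same; both barriers are in electronic energy in the gas phase. The next thing to ask is what a different functional does on the original basis set. Set against B3LYP-D3(BJ)/def2-SVP, PBE0-D3(BJ)/def2-SVP//B3LYP-D3(BJ)/def2-SVP raises the barrier, counted from the reactant at its lowest located minimum, by 3.9 kcal/mol; both barriers are in electronic energy in the gas phase. The same question goes to another functional on that basis set. Set against B3LYP-D3(BJ)/def2-SVP, ωB97X-D/def2-SVP//B3LYP-D3(BJ)/def2-SVP raises the barrier, counted from the reactant at its lowest located minimum, by 7.4 kcal/mol; both barriers are in electronic energy in the gas phase. One level remains, and it differs from the geometry's own in both functional and basis set. Set against B3LYP-D3(BJ)/def2-SVP, M06-2X/def2-TZVP//B3LYP-D3(BJ)/def2-SVP raises the barrier, counted from the reactant at its lowest located minimum, by 8.5 kcal/mol; both barriers are in electronic energy in the gas phase.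

Those are shifts, and a sceptic still asks for the barriers themselves, in the same sequence. The calculation gives a barrier of 13.8 kcal/mol in electronic energy above the reactant at its lowest located minimum at B3LYP-D3(BJ)/def2-SVP in the gas phase. Taking out the dispersion term leaves a barrier of 15.2 kcal/mol in electronic energy above the reactant at its lowest located minimum at B3LYP/def2-SVP//B3LYP-D3(BJ)/def2-SVP in the gas phase. Exchanging the basis set yields a barrier of 13.9 kcal/mol in electronic energy above the reactant at its lowest located minimum at B3LYP-D3(BJ)/def2-TZVP//B3LYP-D3(BJ)/def2-SVP in the gas phase. The next functional in line brings a barrier of 17.7 kcal/mol in electronic energy above the reactant at its lowest located minimum at PBE0-D3(BJ)/def2-SVP//B3LYP-D3(BJ)/def2-SVP in the gas phase. After it comes a barrier of 21.2 kcal/mol in electronic energy above the reactant at its lowest located minimum at ωB97X-D/def2-SVP//B3LYP-D3(BJ)/def2-SVP in the gas phase. The remaining level shows a barrier of 22.3 kcal/mol in electronic energy above the reactant at its lowest located minimum at M06-2X/def2-TZVP//B3LYP-D3(BJ)/def2-SVP in the gas phase.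

What about the two ends of the path, with the saddle point left out of the count? Taken in the same sequence, the step starts with a reaction energy of -7.6 kcal/mol in electronic energy between the reactant and the product, each at its lowest located minimum at B3LYP-D3(BJ)/def2-SVP in the gas phase. Taking out the dispersion term leaves a reaction energy of -9.5 kcal/mol in electronic energy between the reactant and the product, each at its lowest located minimum at B3LYP/def2-SVP//B3LYP-D3(BJ)/def2-SVP in the gas phase. Exchanging the basis set yields a reaction energy of -3.7 kcal/mol in electronic energy between the reactant and the product, each at its lowest located minimum at B3LYP-D3(BJ)/def2-TZVP//B3LYP-D3(BJ)/def2-SVP in the gas phase. The next functional brings a reaction energy of -9.0 kcal/mol in electronic energy between the reactant and the product, each at its lowest located minimum at PBE0-D3(BJ)/def2-SVP//B3LYP-D3(BJ)/def2-SVP in the gas phase. After it comes a reaction energy of -9.2 kcal/mol in electronic energy between the reactant and the product, each at its lowest located minimum at ωB97X-D/def2-SVP//B3LYP-D3(BJ)/def2-SVP in the gas phase. The remaining level shows a reaction energy of -2.3 kcal/mol in electronic energy between the reactant and the product, each at its lowest located minimum at M06-2X/def2-TZVP//B3LYP-D3(BJ)/def2-SVP in the gas phase.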